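Let us begin with what the forecaster has on the board and what it lacks. It has the drawn structures, the list of bonds that change, the level and the medium. It has no energy, no length and no bond order from any calculation.

The reactant is `[H]/N=[C:8](/N)[CH2:1][O:6][NH2:9]`. C8 carries an imine nitrogen and an amino group, and it is joined to the methylene carbon C1. C1 is bonded to O6, O6 to N9, and N9 carries H9. On the product side we draw two fragments, `[H]/[N:9]=[O+:6]/[CH2-:1]` and `[H]/N=[CH:8]/N`. Reading one side against the other, C1-C8 breaks, N9-H9 breaks and C8-H9 forms. The reacting atoms H9, N9, O6, C1 and C8 close a ring of five atoms at the transition state. In the small fragment as drawn, O6 bears a formal positive charge and C1 a formal negative one.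

Now the reasoning from the structures alone. The forecaster reasoned that the amidine end would come through comfortably, keeping its double bond to nitrogen. The forecaster judged that the other fragment would have no good place for its two charges. It reasoned that the oxygen should do poorly at steadying a carbanion next door, and, mistakenly, that the nitrogen lone pair would be tied up in the new double bond; in the fragment as drawn, N9 keeps its lone pair. On that footing the step was expected to be strongly uphill. The forecaster inferred that the transition state should therefore lie late, with the carbon-carbon bond expected to be stretched well beyond a normal single bond. The hydrogen was expected to be largely handed over to C8 by then. For the barrier, the forecaster argued that the five-membered transfer geometry would be awkward, and that C8 should be a reluctant acceptor of the hydrogen. It expected the barrier to sit well above ordinary pericyclic values.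

We turn to the optimised structures, geometry before anything else. We start with the carbon-carbon bond, for which the reactant minimum has C1-C8 measuring 1.53 Å at the reactant end of the path. At the saddle point we find C1-C8 measuring 2.17 Å at the transition state. On that distance, the forecast of 2.20 Å for C1-C8 is 0.03 Å longer than the calculated value and counts as a hit.

Next we follow the hydrogen. It starts with N9-H9 measuring 1.03 Å at the reactant end of the path, and the saddle point shows N9-H9 measuring 1.47 Å at the transition state. The forecast of 1.35 Å for N9-H9 is 0.12 Å shorter than the calculated value and counts as a hit. On the receiving side the same structure has C8-H9 measuring 1.27 Å, against C8-H9 measuring 1.11 Å at the product end of the path. The saddle point carries a single imaginary frequency of 880i cm-1. Within that mode, N9-H9 makes up 51% of the stretching of the three forming and breaking bonds in the imaginary mode, and C8-H9 makes up 43% of the stretching of the three forming and breaking bonds in the imaginary mode.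

How far along is each bond in electronic terms? A word on definitions: the charges are IAO charges and the bond orders are of Wiberg's kind, in the IAO basis, at B3LYP-D3(BJ)/def2-SVP. With these, C1-C8 stands at 65% of its change in bond order at the transition state, C8-H9 stands at 63% of its change in bond order and N9-H9 stands at 62% of its change in bond order. Averaging over them, on average the three forming and breaking bonds stand at 63% of their change in bond order. As to where the saddle point sits on the path, the blind forecast that the transition state would be late holds: the saddle point is late.

That leaves the energies, and we fix the convention once: barriers are counted from the minimum at the reactant end of the path; unless something else is named they are given in electronic energy, in the gas phase, at ωB97M-V/def2-TZVP//B3LYP-D3(BJ)/def2-SVP. Across the reaction the calculation gives a reaction energy of 61.1 kcal/mol in electronic energy between the minima at the two ends of the path at ωB97M-V/def2-TZVP//B3LYP-D3(BJ)/def2-SVP in the gas phase. For the height of the saddle point we write up a barrier in electronic energy above the minimum at the reactant end of the path at ωB97M-V/def2-TZVP//B3LYP-D3(BJ)/def2-SVP in the gas phase that comes to 78.7 kcal/mol. Set against this number, the blind forecast of 55.0 kcal/mol for the barrier in electronic energy above the minimum at the reactant end of the path at ωB97M-V/def2-TZVP//B3LYP-D3(BJ)/def2-SVP in the gas phase lies 23.7 kcal/mol under the calculated value.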